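A: In `C1(C)(CCC=C([C@H]1/C=C/[C:6](=O)/[CH:1]=[CH:2]/c1cccc(c1)C)C)C.C[S-:4]>>c1c([C@@H:2](/[CH:1]=[C:6]([O-])\C=C\[C@H]2C(CCC=C2C)(C)C)[S:4]C)cccc1C`, C2 carries a hydrogen and a methyl-substituted phenyl ring, and its neighbour C1 carries a hydrogen and joins C2 to C6. C6 bears the carbonyl oxygen and a link to a second carbon-carbon double bond. That double bond leads on to a ring with three methyl groups. S4 carries a methyl group and the negative charge.

B: What changes between the two sides as drawn?

A: C2-S4 forms. C1-C2 and the bond from C6 to its oxygen turn into single bonds, and C6-C1 becomes a double bond. In the product, the oxygen on C6 carries the negative charge. The reaction is a conjugate addition of a thiolate to an unsaturated carbonyl compound.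

B: That leaves the transition state open. How long is the new bond there, and how far has it formed?

A: A word on the numbers: GFN2-xTB gave both the charges and the Wiberg bond orders. The transition state has C2-S4 of length 2.48 Å in the transition state and C2-S4 with a bond order of 0.33.

B: And the two bonds next to it?

A: The same structure has C1-C2 with a bond order of 1.49, alongside C6-C1 with a bond order of 1.20.

B: Which partner gives electrons to the other?

A: The methanethiolate has given up electron density at the transition state, and the substrate has taken up electron density at the transition state.

B: What length does the new bond have on the product side?

A: The computed structure shows C2-S4 of length 1.93 Å at the product end.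

B: How high does the barrier lie?

A: One note on the energies: numbers mean gas-phase electronic energy, measured from the complex of both partners. Both energies and geometries were taken from a neural network potential named OrbMol v2. The potential imitates ωB97M-V with def2-TZVPD. A small network trained on like steps at the potential's target DFT level corrected both geometries and energies. The calculation puts the step at a 9.2 kcal/mol barrier. Only one starting conformer and arrangement of the partners was followed.

B: And the energy of the product side?

A: That side comes with a reaction energy of 6.2 kcal/mol, between the two end minima. In one direction, forward or back, the barrier lies near the method's error. The saddle point lies below the separated partners.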